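Two imine groups and a ring nitrogen with an amino group sit on or next to the reacting atoms of this step: `[H]/N=[C:2]1\CN(N)[CH:9]1/[CH:6]=[N:3]/[H]>>[H]/N=[C:2]1\CN(N)[CH:9]=[CH:6][NH:3]1`.

The bonds that change in this step: a carbon-nitrogen bond forms, a carbon-carbon bond breaks, a carbon-carbon single bond becomes a double bond and a carbon-nitrogen double bond becomes a single bond; the members of its class, steps that start from one molecule, drawn from a public data set and recomputed here, share this pattern.

The sorting looks at the changing bonds and at which of them share an atom, at nothing beyond in the molecule; the members hold up to 10 non-hydrogen atoms.

What is the starting molecule? It is a four-membered ring made of C2, a methylene carbon, a nitrogen that carries an amino group, and C9. C2 bears an exocyclic imine group with one hydrogen on its nitrogen. C9 stands next to the ring nitrogen and bears one hydrogen and a side chain, a second imine group. In that side chain C6 is the imine carbon, with one hydrogen, and N3 is the imine nitrogen, also with one hydrogen.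

Which bonds change? C2-C9 breaks and N3-C2 forms as a new bond. C9-C6 rises to a double bond, and N3-C6 drops to a single bond.

What is new in the product? It has a six-membered ring that now holds N3 and C6. N3 sits between C2 and C6 and bears one hydrogen, and C9 and C6 each bear one hydrogen on the new double bond.

Which atoms make up the saddle point's ring? There C2, C9, C6 and N3, the reacting atoms, form a ring of four atoms.

In this class one molecule passes through the saddle point; its barriers here are measured from the minimum at the reactant end of the path, at B3LYP-D3(BJ)/def2-SVP, gas phase, on that level's own geometries and harmonic frequencies. The energy that vibrations keep at absolute zero, the zero-point energy, differs between starting point and saddle point: that difference is added to the electronic barrier. This step has an electronic barrier of 62.2 kcal/mol; with zero-point energy it stands at 59.7 kcal/mol: a correction of -2.5 kcal/mol. Four in five of 281 counted steps of the class show a correction from -3.2 kcal/mol to -1.4 kcal/mol, median -2.1 kcal/mol; this step's correction lies inside that range. A margin of 1.1 kcal/mol around the electronic barrier less 2.1 kcal/mol took in at least four in five of these steps: keep it for a further step. Checked on this step itself: 60.1 kcal/mol from the rule, 59.7 kcal/mol from the calculation, a distance of 0.4 kcal/mol, inside the margin.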